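Let me read the drawing. `[CH:9]#[N+:8][NH-:3].COC(=O)c1cccc([C:1](C)=[O:6])c1>>COC(=O)c1cccc([C@:1]2(C)[NH:3][N:8]=[CH:9][O:6]2)c1` I take the left partner. It is a chain of three atoms: C9, N8, N3. C9 carries one hydrogen. N8 stands in the middle and carries the formal plus charge. N3 carries one hydrogen and the formal minus charge. C9 and N8 share a triple bond. N8 and N3 share a single bond.

Now the right partner. C1 is a carbonyl carbon. O6 sits on it by a double bond. C1 also holds a methyl group and a benzene ring. That ring carries a methyl ester group in the meta position to the ring carbon bearing C1.

Now the right side of the arrow. O6 is bonded to C9. N3 is bonded to C1. So C9-O6 forms and N3-C1 forms: two new bonds. O6-C1 drops to a single bond. C9-N8 drops to a double bond. The new ring runs C1, N3, N8, C9, O6 and back to C1. That is five atoms. C1 now bears four different groups: O6, N3, the methyl group and the benzene ring. N3 keeps its hydrogen. C9 keeps its hydrogen.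

I can name the step now. The step drawn here, read from left to right, is a 1,3-dipolar cycloaddition of a nitrile imine to a carbonyl group.

I have the bonds. I want numbers along the path, and I fix my terms. By bond order is meant the Wiberg bond order in the IAO basis. Unless something else is named, an energy here is an electronic energy at B3LYP-D3(BJ)/def2-SVP in the gas phase and a barrier is counted from the complex of the two partners.

I look at the pair C9 and O6, and the pair N3 and C1. 2% of the way along the stretch of the path in which the bonds change, the electronic energy at B3LYP-D3(BJ)/def2-SVP in the gas phase lies 5.9 kcal/mol above the complex of the two partners; C9-O6 measures 2.50 Å (bond order 0.04), N3-C1 measures 2.55 Å (0.07).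

Where does the transition state lie? The transition state lies at 42% of the stretch of the path in which the bonds change.

How high is it? The calculation gives a 13.5 kcal/mol barrier in electronic energy above the complex of the two partners at B3LYP-D3(BJ)/def2-SVP in the gas phase. Beside that stands a 14.2 kcal/mol barrier in electronic energy above the complex of the two partners at ωB97M-V/def2-TZVP//B3LYP-D3(BJ)/def2-SVP in the gas phase.

Is this transition state early or late? Early or late is judged here by the bond orders: on average the two forming bonds have come 29% of their way at the transition state (early under 40%, late over 60%), which makes it early; the place on the way, in per cent of the stretch, is a second measure.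

For this step, along the path the bonds change in one stage.

Next I look again at C9-O6 and N3-C1. 74% of the way along the stretch of the path in which the bonds change, the electronic energy at B3LYP-D3(BJ)/def2-SVP in the gas phase lies 4.7 kcal/mol below the complex of the two partners; C9-O6 measures 1.64 Å (bond order 0.77), N3-C1 measures 1.91 Å (0.65).

The path goes on beyond the point at 74% of that stretch: the energy there is still 33.3 kcal/mol above the minimum at the product end of the path. For the whole step I write down a -38.0 kcal/mol reaction energy in electronic energy between the minima at the two ends of the path at B3LYP-D3(BJ)/def2-SVP in the gas phase.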